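The question: trace the step `O=[C:4]=[CH2:2].CS[C:5]#[CH:8]>>CS[C:5]1=[CH:8][CH2:2][C:4]1=O` along its path, and say where its transition state lies and how high it stands.

At the reactant end stand two molecules. One is `O=[C:4]=[CH2:2]`: C2 is a methylene carbon joined by a double bond to C4, and C4 carries the oxygen through another double bond. The other is `CS[C:5]#[CH:8]`: C5 and C8 share a triple bond, C5 carries the sulfur with its methyl group, and C8 carries one hydrogen.

The product `CS[C:5]1=[CH:8][CH2:2][C:4]1=O` holds a four-membered ring. Two bonds form: C2-C8 and C4-C5. The drawing thus pairs the methylene carbon C2 with the hydrogen-bearing carbon C8, and the carbonyl carbon C4 with the sulfur-bearing carbon C5. C2-C4 drops to a single bond, and C5-C8 drops to a double bond. C4 keeps its oxygen, C5 keeps the sulfur, C8 keeps its hydrogen, and C2 keeps both of its hydrogens. The methyl group on sulfur takes no part in the drawn change.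

The step drawn here, read from left to right, is a [2+2] cycloaddition of a ketene with an alkyne to a cyclobutenone.

Following these four carbons along the path takes energies and bond orders, and both need their definitions. Here, unless the sentence names something else, read every energy as electronic energy at B3LYP-D3(BJ)/def2-SVP in the gas phase and every barrier as measured from the complex of the two partners. In the same way, bond orders are Wiberg bond orders in the IAO basis and charges are IAO charges.

Which distances separate C2 from C8 and C4 from C5 at the opening of the stretch in which the bonds change? 1% of the way along the stretch of the path in which the bonds change, the electronic energy at B3LYP-D3(BJ)/def2-SVP in the gas phase lies 12.7 kcal/mol above the complex of the two partners; C2-C8 measures 2.76 Å (bond order 0.02), C4-C5 measures 2.37 Å (0.08).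

Where does the transition state lie? The transition state lies at 39% of the stretch of the path in which the bonds change.

How high does it stand? The climb to it comes out as a 26.8 kcal/mol barrier in electronic energy above the complex of the two partners at B3LYP-D3(BJ)/def2-SVP in the gas phase. Beside it stands a 31.9 kcal/mol barrier in electronic energy above the complex of the two partners at ωB97M-V/def2-TZVP//B3LYP-D3(BJ)/def2-SVP in the gas phase.

How far have the two forming bonds come at the transition state? The two forming bonds have made 43% of their change in bond order at the transition state, on average: by that measure (under 40% early, over 60% late) it is central; where it lies on the way, in per cent of the stretch, is another measure. The path runs in one stage.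

What are the distances C2-C8 and C4-C5 at a point beyond the transition state? 74% of the way along the stretch of the path in which the bonds change, the electronic energy at B3LYP-D3(BJ)/def2-SVP in the gas phase lies 9.7 kcal/mol above the complex of the two partners; C2-C8 measures 2.04 Å (bond order 0.76), C4-C5 measures 1.53 Å (0.90). The point at 74% of that stretch is not the path's end: its energy stands 49.7 kcal/mol above the minimum at the product end of the path. The calculation assigns the step a reaction energy of -40.0 kcal/mol in electronic energy between the minima at the two ends of the path at B3LYP-D3(BJ)/def2-SVP in the gas phase.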